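Trust only the drawing: `C[C@H:8]([CH:7]=[CH2:6])[CH2:5][C:9](c1ccccc1)=[CH2:3]>>C/[CH:8]=[CH:7]\[CH2:6][CH2:3][C:9](c1ccccc1)=[CH2:5]`. On the left, C8 carries a methyl group and a hydrogen, and it is bonded to C7, which is double-bonded to the methylene end C6. C8 is also bonded to the methylene C5, and C5 to C9. C9 carries the phenyl ring and is double-bonded to the methylene end C3. The phenyl ring thus sits on the neighbour of C3 and C5, the methyl group on the neighbour of C5 and C7. One chain of six atoms runs from C3 through C9, C5, C8 and C7 to C6.

Compare the right side: C6-C3 forms and C8-C5 breaks. C7-C8 rises to a double bond, and so does C5-C9, while C6-C7 drops to a single bond, and so does C9-C3. The phenyl ring stays on C9, the methyl group on C8.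

The step drawn here, read from left to right, is a Cope rearrangement.

Every claim beyond that drawing needs a number. The charges are IAO charges and the bond orders are of Wiberg's kind, in the IAO basis. Energies are given in electronic energy at B3LYP-D3(BJ)/def2-SVP in the gas phase, unless something else is named, and a barrier is counted from the minimum at the reactant end of the path.

How far is C3 from C6, and what holds C5 to C8? 4% into the stretch of the path in which the bonds change, the electronic energy at B3LYP-D3(BJ)/def2-SVP in the gas phase stands at 11.0 kcal/mol above the minimum at the reactant end of the path; C6-C3 is 2.52 Å long (bond order 0.07), C8-C5 is 1.59 Å long (0.92).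

Where, then, does the transition state lie? The transition state lies at 49% of the stretch of the path in which the bonds change, and judged by how far the bond changes have come, the transition state is central. The ring that the reacting atoms form there has six atoms and is a chair.

How high is that saddle point? The calculation gives a barrier in electronic energy above the minimum at the reactant end of the path at B3LYP-D3(BJ)/def2-SVP in the gas phase that comes to 29.7 kcal/mol. Beside it stands a barrier in electronic energy above the minimum at the reactant end of the path at ωB97M-V/def2-TZVP//B3LYP-D3(BJ)/def2-SVP in the gas phase that comes to 35.7 kcal/mol.

Do C6-C3 and C8-C5 change together, or one after the other? Along the path C8-C5 lags behind C6-C3.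

Where exactly does each bond reach the middle of its change? C6-C3 is half changed at 41% of the stretch of the path in which the bonds change, and C8-C5 is half changed at 58% of that stretch.

Past the saddle point, how long are C6-C3 and C8-C5, and what are their bond orders? 98% into the stretch of the path in which the bonds change, the electronic energy at B3LYP-D3(BJ)/def2-SVP in the gas phase stands at 8.7 kcal/mol above the minimum at the reactant end of the path; C6-C3 is 1.58 Å long (bond order 0.94), C8-C5 is 2.57 Å long (0.06). At 98% of that stretch the path is not yet at its end: the energy there lies 12.4 kcal/mol above the minimum at the product end of the path. The step has a -3.7 kcal/mol reaction energy in electronic energy between the minima at the two ends of the path at B3LYP-D3(BJ)/def2-SVP in the gas phase.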